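Which bonds have to be made and which broken in `CC(C)[C:6]#[N+:5][CH-:4][C:9](C1CC1)=[O:8]>>CC(C)[c:6]1[n:5][cH:4][c:9](C2CC2)[o:8]1`? C6-O8 forms and closes the ring. No bond breaks as drawn. C9-O8 drops to a single bond, C4-C9 rises to a double bond, and C6-N5, drawn triple in the reactant, becomes a bond of the ring.

As drawn, from left to right, this step is a ring closure of a C-acyl nitrile ylide to an oxazole.

What has to be known before anyone quotes a barrier for this closure? Which kind of energy is meant, counted from which zero, and by which method? How high does the saddle point stand once those choices are made, and what becomes of that number when each choice is changed?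

Unless the sentence names something else, read every energy as electronic energy at ωB97M-V/def2-TZVP on geometries from B3LYP-D3(BJ)/def2-SVP in the gas phase and every barrier as measured from the reactant at its lowest located minimum. On that footing the calculation finds a barrier that comes to 0.6 kcal/mol in electronic energy above the reactant at its lowest located minimum at ωB97M-V/def2-TZVP//B3LYP-D3(BJ)/def2-SVP in the gas phase.

A bare electronic energy leaves the vibrations out, so the sceptic asks for them next. Zero-point energy brings a barrier that comes to 0.3 kcal/mol in electronic energy with zero-point energy above the reactant at its lowest located minimum at ωB97M-V/def2-TZVP//B3LYP-D3(BJ)/def2-SVP in the gas phase.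

Heat comes next. The enthalpy of activation is the enthalpy of the saddle point minus that of the reactant, each with its vibrational and thermal energy added to the electronic energy. For this closure the calculation arrives at a barrier that comes to -0.2 kcal/mol in enthalpy above the reactant at its lowest located minimum at ωB97M-V/def2-TZVP//B3LYP-D3(BJ)/def2-SVP in the gas phase.

What does the free energy say? The harmonic treatment yields a barrier that comes to 1.4 kcal/mol in free energy (harmonic, 1 atm) above the reactant at its lowest located minimum at ωB97M-V/def2-TZVP//B3LYP-D3(BJ)/def2-SVP in the gas phase. Does the standard state matter here? With that choice changed, the harmonic treatment yields a barrier that comes to 1.4 kcal/mol in free energy (harmonic, 1 M) above the reactant at its lowest located minimum at ωB97M-V/def2-TZVP//B3LYP-D3(BJ)/def2-SVP in the gas phase. And what of the low modes? Treated after Grimme, they put the saddle point at a barrier that comes to 1.0 kcal/mol in free energy (low modes after Grimme, 1 atm) above the reactant at its lowest located minimum at ωB97M-V/def2-TZVP//B3LYP-D3(BJ)/def2-SVP in the gas phase. The same treatment at the other standard state yields a barrier that comes to 1.0 kcal/mol in free energy (low modes after Grimme, 1 M) above the reactant at its lowest located minimum at ωB97M-V/def2-TZVP//B3LYP-D3(BJ)/def2-SVP in the gas phase.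

The method is still open. What do other levels make of the same geometries? One set of structures, the saddle point and the minima on both sides as optimised at B3LYP-D3(BJ)/def2-SVP, gives a barrier in electronic energy above the reactant at its lowest located minimum in the gas phase of 1.8 kcal/mol at B3LYP-D3(BJ)/def2-SVP, 2.0 kcal/mol at B3LYP-D3(BJ)/def2-TZVP, 2.0 kcal/mol at M06-2X/6-311+G(d,p), 1.5 kcal/mol at ωB97X-D/6-311+G(d,p) and 0.6 kcal/mol at ωB97M-V/def2-TZVP.

How far does each stand from the level that produced the geometries? Taken one at a time, with B3LYP-D3(BJ)/def2-SVP as the reference, B3LYP-D3(BJ)/def2-TZVP//B3LYP-D3(BJ)/def2-SVP moves the barrier, counted from the reactant at its lowest located minimum, by no more than 0.2 kcal/mol, in electronic energy in the gas phase: the two values count as about the same. Then, with B3LYP-D3(BJ)/def2-SVP as the reference, M06-2X/6-311+G(d,p)//B3LYP-D3(BJ)/def2-SVP moves the barrier, counted from the reactant at its lowest located minimum, by no more than 0.2 kcal/mol, in electronic energy in the gas phase: the two values count as about the same. Finally, with B3LYP-D3(BJ)/def2-SVP as the reference, ωB97X-D/6-311+G(d,p)//B3LYP-D3(BJ)/def2-SVP moves the barrier, counted from the reactant at its lowest located minimum, by no more than 0.3 kcal/mol, in electronic energy in the gas phase: the two values count as about the same.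

Where does the step lead? The step shows a reaction energy of -36.8 kcal/mol in electronic energy between the minima at the two ends of the path at B3LYP-D3(BJ)/def2-SVP in the gas phase. The step also shows a reaction energy of -45.0 kcal/mol in electronic energy between the minima at the two ends of the path at ωB97M-V/def2-TZVP//B3LYP-D3(BJ)/def2-SVP in the gas phase.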